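Notes to self on this sulfine step. In `C[C:4](C)=[S+:7][O-:9]`, C4 carries two methyl groups and a double bond to S7; S7 bears the positive charge, and O9, bound to S7 by a single bond, bears the negative charge. In `N#Cc1cccc([C:1]#[CH:3])c1`, the triple bond C1-C3 has one hydrogen on C3 and a phenyl ring on C1, and that ring holds a cyano group meta to the alkyne. The whole step as drawn: `C[C:4](C)=[S+:7][O-:9].N#Cc1cccc([C:1]#[CH:3])c1>>C[C:4]1(C)[S:7][O:9][CH:3]=[C:1]1c1cccc(C#N)c1`. As drawn, from left to right, this step is a 1,3-dipolar cycloaddition of a sulfine (a thiocarbonyl oxide) to an alkyne.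

Two bonds form. C4-C1 joins the carbon with the two methyl groups to the alkyne carbon with the aryl group. O9-C3 joins the oxygen to the alkyne carbon with the hydrogen. C4-S7 drops to a single bond, and C1-C3 ends up as a double bond. At the saddle point the reacting atoms form a ring of five atoms. The product `C[C:4]1(C)[S:7][O:9][CH:3]=[C:1]1c1cccc(C#N)c1` holds a new ring of five atoms, with sulfur and oxygen as neighbours in it and no formal charge on either. In that ring C4 now bears its two methyl groups, S7 and C1, C1 keeps its aryl group and gains C4 as a neighbour, and C3 bears O9 and its hydrogen.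

Electronic energies in the gas phase, barriers from the complex of the two partners; both levels on geometries from B3LYP-D3(BJ)/def2-SVP. The barrier of this step: 20.3 kcal/mol at B3LYP-D3(BJ)/def2-SVP; 26.8 kcal/mol at B3LYP-D3(BJ)/def2-TZVP; the move, +6.5 kcal/mol. Of its class 50 steps are computed alike: for them that move has a median of +4.8 kcal/mol, and eight of ten lie between +3.8 kcal/mol and +5.7 kcal/mol: this step lies over the upper end of that span. What carries over to a next step computed alike is the barrier at B3LYP-D3(BJ)/def2-SVP plus the class's median, with an allowance of 1.0 kcal/mol, as an estimate of the barrier at B3LYP-D3(BJ)/def2-TZVP: of the steps counted, eight of ten or more bear that out. This step's own barriers, 20.3 kcal/mol at B3LYP-D3(BJ)/def2-SVP and 26.8 kcal/mol at B3LYP-D3(BJ)/def2-TZVP, differ by 6.5 kcal/mol; adding the median gives 25.1 kcal/mol and leaves 1.7 kcal/mol: outside the allowance. This step is itself among the 50 steps counted.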